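`c1ccc([C:7]([CH:10]=[C:5]=[O:3])=[O:4])cc1.Cl[C:6]#[CH:2]>>Cl[c:6]1[o:4][c:7](-c2ccccc2)[cH:10][c:5](=[O:3])[cH:2]1`

`c1ccc([C:7]([CH:10]=[C:5]=[O:3])=[O:4])cc1.CO[C:6]#[CH:2]>>CO[c:6]1[o:4][c:7](-c2ccccc2)[cH:10][c:5](=[O:3])[cH:2]1`

Read from left to right, both reactions drawn here are of one class: each is a [4+2] cycloaddition of an alpha-oxoketene with an alkyne to a 4H-pyran-4-one.

What stays the same in both members is the alpha-oxoketene. A phenyl ring sits on C7, and C7 carries the ketone oxygen O4. C7 is joined to C10, which bears one hydrogen, and C10 is joined to C5, the ketene carbon, which carries O3. The four atoms O4, C7, C10 and C5 are the stretch across which the alkyne adds. The alkyne has two carbons in either member: C2, which bears one hydrogen, and C6, which bears the group that differs.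

Two bonds form in each reaction, O4-C6 and C5-C2, and as drawn no bond breaks outright. O4-C7 drops to a single bond, C10-C5 drops to a single bond, and C7-C10 rises to a double bond. C6-C2 is a triple bond in the alkyne and a double bond in the product.

The one change between the members is the group on C6. The chloro member has a chlorine atom there, and the methoxy member has a methoxy group, bound through its oxygen. C6 is an atom that takes a new bond, and the group sits directly on it.

Each product has a six-membered ring holding one oxygen. The ring runs O4, C7, C10, C5, C2, C6 and back to O4. C5 carries O3 as the ketone, C7 keeps the phenyl ring, and C10 and C2 each carry one hydrogen. The chloro member gives the chloro pyranone, and the methoxy member gives the methoxy pyranone.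

A gap is called only where it is larger than 1.0 kcal/mol; every barrier below is an electronic energy at B3LYP-D3(BJ)/def2-SVP; each structure is the one optimised in the gas phase, and the solvent model is laid on it by a single point; a barrier means, for both members, the height above the separated molecules.

In the gas phase the barrier is 15.0 kcal/mol for the chloro member and 3.0 kcal/mol for the methoxy member; the gap is 12.0 kcal/mol, and the lower barrier is the methoxy member's.

In a conductor-like polarizable continuum model of toluene one finds a barrier of 16.3 kcal/mol for the chloro member and of 4.6 kcal/mol for the methoxy member, a gap of 11.7 kcal/mol with the methoxy member as the lower.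

Going from the gas phase to the conductor-like model of toluene, the barrier of the chloro member moves by +1.3 kcal/mol, that of the methoxy member by +1.6 kcal/mol; with its sign, as the methoxy member's barrier less the chloro member's, the gap reads -12.0 kcal/mol and then -11.7 kcal/mol: a move of 0.3 kcal/mol.

With 299 pairs of 216 reactions of this class counted, barriers move by 1.4 kcal/mol in the median, gaps by 0.2 kcal/mol, each taken without its sign; in eight of ten pairs the gap moves by 0.4 kcal/mol at most; of the 196 pairs whose gap is called in the gas phase, the order is kept in the conductor-like model of toluene by 181, turned round by none and too close to call for 15; this pair is one of those counted.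

With a further pair of the class in view, the estimate of the gap in the conductor-like model of toluene is the gap in the gas phase, to within 0.4 kcal/mol in eight cases of ten; a single barrier is another matter: its median move, 1.4 kcal/mol, is at least twice the gap's, 0.2 kcal/mol; none of these numbers says how accurate the continuum model is.

With 0.3 kcal/mol, the move of this pair's gap lies within the 0.4 kcal/mol that eight of ten keep; the pair's order holds: the methoxy member has the lower barrier in the gas phase and in the conductor-like model of toluene.

How often such an estimate holds was counted on some computed cases of the class; for further cases it may hold less often.

Outside that comparison, on the same geometries, the more reliable ωB97M-V/def2-TZVP gives gas-phase barriers of 22.8 kcal/mol for the chloro member and 9.9 kcal/mol for the methoxy member.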